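`C[C@H]1C[N:4]([CH3:5])[C:6]1=[O:8]`

The ring nitrogen N4 bears the methyl group C5 and is bonded to the carbonyl carbon C6, whose oxygen O8 stands outside the ring: `C[C@H]1C[N:4]([CH3:5])[C:6]1=[O:8]>>C[C@H]1C[N:4]=[C:6]1[O:8][CH3:5]`.

Sorted by what happens to the bonds, this step stands with steps that start from one molecule, from two public data sets, recomputed alike, in which likewise a carbon-oxygen bond forms, a carbon-nitrogen bond breaks, a carbon-nitrogen single bond becomes a double bond and a carbon-oxygen double bond becomes a single bond.

The sorting looks at the changing bonds and at which of them share an atom, at nothing beyond in the molecule; the members hold up to 10 non-hydrogen atoms.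

What else surrounds these atoms in the reactant? The molecule is a beta-lactam, and its drawn ring has four members. From C6 the ring runs to a methine carbon, a stereocentre that carries a methyl group of its own, and a methylene carbon closes the ring back to N4. As an amide nitrogen, N4 has three bonds to carbon: to C5, to C6 and to that methylene carbon. O8 is bonded to C6 alone, and neither structure carries a formal charge.

Which bonds change between the labelled atoms? C5-O8 forms and N4-C5 breaks. N4-C6 rises to a double bond and C6-O8 drops to a single bond. At the saddle point N4, C5, O8 and C6 form a ring of four atoms.

What is new in the product? It is a cyclic imidate, with an imine nitrogen at N4 and a methoxy group on C6.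

Electronic energies in the gas phase, barriers from the minimum at the reactant end of the path; both levels on geometries from B3LYP-D3(BJ)/def2-SVP.

This step's barrier is 85.2 kcal/mol at B3LYP/def2-SVP and 85.3 kcal/mol at B3LYP-D3(BJ)/def2-SVP: it moves by +0.1 kcal/mol.

That move has a median of +0.3 kcal/mol in its class (122 steps computed alike) and runs from -0.5 kcal/mol to +1.0 kcal/mol in eight of ten: this step lies inside that span.

A small median move, +0.3 kcal/mol: the allowance is what to mind; for a next step of this class computed alike, add the class's median to its barrier at B3LYP/def2-SVP and allow 0.8 kcal/mol either way for the barrier at B3LYP-D3(BJ)/def2-SVP: eight of ten or more of the counted steps lay inside.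

Left as it stands, this step's 85.2 kcal/mol at B3LYP/def2-SVP lies 0.1 kcal/mol from its barrier at B3LYP-D3(BJ)/def2-SVP; adding the median gives 85.5 kcal/mol and leaves 0.2 kcal/mol: within the allowance; for this one step adding the median widens the miss.

This step is one of the 122 steps counted.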